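`Cc1noc(C)c1-c1ccc2nc(-c3cnn(CC(C)(C)O)c3)[n:6][c:5]([N:2]3[CH2:7][CH2:4][NH:3][CH2:1][C@@H:10]3[c:8]3ccccc3)c2c1`

The part that moves is the saturated ring C7-C4-N3-C1-C10-N2, and you asked what it costs this ring to change shape. Here is the molecule: `Cc1noc(C)c1-c1ccc2nc(-c3cnn(CC(C)(C)O)c3)[n:6][c:5]([N:2]3[CH2:7][CH2:4][NH:3][CH2:1][C@@H:10]3[c:8]3ccccc3)c2c1`

N2 is bonded to C5 of a fused pair of aromatic rings, C10 carries the phenyl ring C8, and N3 carries H3. The isoxazole and the pyrazole hang on the fused rings, far out from the moving ring. The motion is a piperazine ring passing out of its chair. The chair is the one in which H3 on N3 is equatorial and C8 on C10 is axial. A chair with an axial group need not be the lower of the ring's two chairs. The source of structures and energies is OrbMol v2, which is a neural network potential.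

Before any number came in, a forecaster looked at the drawing alone and reasoned from the parent ring, which had to pass through a half-chair-like region with torsions eclipsing around its bonds. N2, joined to the electron-poor fused rings and conjugated with them, looked almost planar to the forecaster, and that flattened one end of the ring, softened the torsions about N2 and promised a cheaper passage and a cheaper twist form. The phenyl C8 seemed to sit axial to escape the aryl plane on N2, its strain already paid in the chair, where it lay over the axial hydrogen on C7 and beside the lone pair on N3 in a mild contact. The forecaster granted the twist form some relief from that contact, yet kept the phenyl roughly pseudo-axial, away from the N6 side and the peri hydrogen of the fused rings. N3, a secondary amine that inverts easily, was judged to add little torsional cost, and no hydrogen bond was gained on the way. The isoxazole and pyrazole were dismissed as spectators. The forecaster therefore settled on a barrier a little under that of the parent ring and an uphill change of moderate size.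

Here is what the calculation found, with the ring's shape first and the energies after it. A chair stands at the start and a twist-boat at the end. The ring's puckering amplitude reads 0.51 Å at the top, against 0.57 Å in the chair and 0.73 Å in the twist-boat. In the chair the sum of the three bond angles at N2 is about 350°, at the top 355°, in the twist-boat about 355°. At the top the tilt about C5-N2, counted from flat, comes to about 40°. The zero is the starting form, in gas-phase electronic energy, save where noted. The ring makes a climb of 9.7 kcal/mol in electronic energy to the saddle point. A single initial conformer underlies the barrier. The guess for the barrier in electronic energy, 9.5 kcal/mol, ended up 0.2 kcal/mol too low. With thermal terms added, the bill reads 10.0 kcal/mol as the free energy of activation at 298 K (low modes after Grimme). The potential approximates ωB97M-V in def2-TZVPD. The second minimum sits 4.2 kcal/mol above the first in electronic energy. The guess for end minus start in electronic energy, 4.5 kcal/mol, lay 0.3 kcal/mol too high. In free energy at 298 K the end lies at 3.7 kcal/mol against the start. From there the ring faces a return barrier of 5.5 kcal/mol in electronic energy. The step ends before the opposite chair, which was left out.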